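`COC(=O)[C:7]1=[CH:6][C@H:4]2C[C@@](C)(OC)[C@@H:5]1[O:1][C:2]2=O`

Take C4-C2 and C5-O1 and find them in this reaction: `COC(=O)[C:7]1=[CH:6][C@H:4]2C[C@@](C)(OC)[C@@H:5]1[O:1][C:2]2=O>>COC(=O)[C:7]1=[CH:5][C@](C)(OC)C[CH:4]=[CH:6]1.O=[C:2]=[O:1]`. The step drawn here, read from left to right, is a retro-Diels-Alder loss of carbon dioxide from the bicyclic adduct of a 2-pyrone and an alkene.

What stands on the left? One molecule, `COC(=O)[C:7]1=[CH:6][C@H:4]2C[C@@](C)(OC)[C@@H:5]1[O:1][C:2]2=O`, a bicycle with C4 and C5 as its bridgeheads. Three bridges of two atoms each join them: the double bond between C6 and C7, a methylene paired with a quaternary carbon, and the lactone link of O1 and C2. O1 is the ring oxygen on C5, and C2 is the carbonyl carbon on C4.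

What stands on the right? Two molecules: `COC(=O)C1=C[C@](C)(OC)CC=C1`, a six-membered carbon ring with two double bonds, and `O=[C:2]=[O:1]`, carbon dioxide, which holds C2 and O1.

Which bonds are gone? C4-C2 breaks and C5-O1 breaks. What is made? No pair of atoms that stood apart on the left is joined on the right: the new bonds are double bonds between atoms already joined. C4-C6 rises to a double bond. C7-C5 rises to a double bond. O1-C2 rises to a double bond in the carbon dioxide. C6-C7 drops to a single bond, and it links the two new double bonds of the ring.

What sits at these atoms? The ester group stands on C7. C4, C5 and C6 each carry one hydrogen. The quaternary carbon bonded to C5 bears a methyl group and a methoxy group, and the methylene is bonded to C4. C4 and C5 are drawn as stereocentres on the left and are none on the right.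

Both reaction energies are taken between the separate, relaxed molecules of the two sides, the reactant side's energy being taken off the product side's; the geometries, the harmonic frequencies and the energies all come from one level, B3LYP-D3(BJ)/def2-SVP in the gas phase; throughout this class one molecule becomes two; free energies are for ideal gases at 298.15 K, each species at 1 atm. The correction of this step is -15.5 kcal/mol: its reaction energy is -1.5 kcal/mol in electronic energy and -17.0 kcal/mol in free energy. By itself the entropy term is -13.0 kcal/mol: each of the two products has translation and rotation of its own, where the one reactant had a single share; the remaining -2.5 kcal/mol of the correction comes from zero-point energy and thermal enthalpy. Leaving the class aside and counting all 8,144 computed steps in which one molecule becomes two, none larger than 24 non-hydrogen atoms, the middle one of the corrections is -15.1 kcal/mol; four in five stay between -17.1 kcal/mol and -13.3 kcal/mol; so a step of no known class is estimated by its electronic reaction energy less 15.1 kcal/mol, with 2.0 kcal/mol as the margin. The margin is too narrow for some kinds of splitting, though, which take off about 18 kcal/mol. The 384 steps counted for this class have their median correction at -15.2 kcal/mol, and four in five of the corrections lie between -15.6 kcal/mol and -14.8 kcal/mol; this step's own correction lies inside that range. The reaction energy in free energy of a further step of this class is estimated by its electronic reaction energy less 15.2 kcal/mol, the margin being 0.4 kcal/mol, that range's farthest reach from its median; such a margin covers the correction alone and says nothing of how accurate either reaction energy is. On this step, by the count of molecules alone, -1.5 kcal/mol less 15.1 kcal/mol gives -16.6 kcal/mol, 0.4 kcal/mol from the computed -17.0 kcal/mol: inside the count's margin of 2.0 kcal/mol. Worked with the class's median, -1.5 kcal/mol less 15.2 kcal/mol comes to -16.7 kcal/mol, 0.3 kcal/mol from the computed -17.0 kcal/mol, inside the class's margin of 0.4 kcal/mol; on this step the class's rule is the closer of the two.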